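`[O:1]=S(=O)([NH:3][C@H:7]1[CH2:5][N:2](C([NH:4][C@H]2[C@@H]([C@@H]2c2ccccc2)c2ccccc2)=O)[CH2:8][CH2:6][CH2:9]1)C`

A: Beside the ring sit a urea on N2 and a methanesulfonamide on C7, joined to the ring through N3. Here is the whole molecule: `[O:1]=S(=O)([NH:3][C@H:7]1[CH2:5][N:2](C([NH:4][C@H]2[C@@H]([C@@H]2c2ccccc2)c2ccccc2)=O)[CH2:8][CH2:6][CH2:9]1)C`.

B: From N2 the urea runs through its carbonyl carbon to a nitrogen carrying H4, then on to a cyclopropane with a phenyl group on each of its other carbons. The sulfur beside N3 carries a methyl group and O1, along with its second oxygen.

A: And the part that moves?

B: No bond forms or breaks: this is a piperidine ring passing out of its chair. The loop runs C7-C5-N2-C8-C6-C9, and C9 closes back onto C7. C5 is the only ring atom between the anchors of the urea and the sulfonamide.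

A: Both geometries and energies are those of OrbMol v2 (a neural network potential). The drawing leaves several things open. Where does N3 stand on C7?

B: In the chair, N3 on C7 is axial.

A: Is this the lower chair?

B: Whether this chair is the lower of the two was not computed.

A: Where does the ring travel from there?

B: The two minima are a chair and a twist-boat.

A: How puckered is it along the way?

B: At the transition state the total pucker of the ring comes to 0.58 Å; it is 0.57 Å in the chair and 0.78 Å in the twist-boat.

A: Does N2, with the urea on it, stay planar?

B: At the saddle point the angle sum at N2 comes to 360°; it is about 360° in the chair and about 350° in the twist-boat.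

A: Does H4 on the urea reach O1 on the sulfonyl group, across that single ring atom?

B: H4···O1 is 2.2 Å in the chair, 4.2 Å at the saddle and 3.3 Å in the twist-boat.

A: Then the energies, please.

B: Gas-phase electronic energy is meant, counted from the starting minimum, save where noted. The ring climbs a barrier of 10.4 kcal/mol in electronic energy. The path began from a single initial conformer. The same climb costs 10.3 kcal/mol as the free energy of activation at 298 K (low modes treated after Grimme).

A: And where does it come to rest?

B: The end lies 6.4 kcal/mol above the start in electronic energy. In free energy at 298 K, the end minus the start is 6.0 kcal/mol. From there the twist-boat faces a return barrier of 4.0 kcal/mol in electronic energy.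

A: The potential approximates ωB97M-V/def2-TZVPD. What lies beyond this twist-boat?

B: This is the first leg of a ring inversion; the way on to the other chair was not computed.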